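Take the ring in `COC(OC)[C:3]1=[C:2](C)[CH2:1][S:5](=O)(=O)[CH2:9]1` and read off what sits around the atoms that react. Five atoms make up this ring: C1, C2, C3, C9 and S5. S5 carries two oxygens, each doubly bonded, and it is tied to two methylene carbons, C1 and C9. What stands next to those methylene carbons? On one side you find C2, which bears a methyl group; on the other you find C3, which bears a dimethoxymethyl group, a carbon with one hydrogen and two methoxy groups. C2 and C3 are joined by the one carbon-carbon double bond of the ring. The whole reaction as drawn is `COC(OC)[C:3]1=[C:2](C)[CH2:1][S:5](=O)(=O)[CH2:9]1>>COC(OC)[C:3]([C:2](C)=[CH2:1])=[CH2:9].O=[S:5]=O`. As drawn, from left to right, this step is a cheletropic loss of sulfur dioxide from a 3-sulfolene to a diene.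

Now, which bonds change? Look at sulfur. C1-S5 breaks, and C9-S5 breaks. S5 leaves the carbon skeleton with both of its oxygens, as sulfur dioxide, `O=[S:5]=O`, and those two oxygens stay on it throughout. What happens to the four carbons that S5 leaves behind? C1-C2 rises to a double bond. C3-C9 rises to a double bond. C2-C3 drops to a single bond. And what do you have at the end? You have the open-chain diene `[CH2:1]=[C:2](C)[C:3](=[CH2:9])C(OC)OC`: the ring is gone, C1 and C9 are now terminal methylene ends, and the two new double bonds flank the C2-C3 single bond. C2 keeps its methyl group and C3 keeps its dimethoxymethyl group.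

The geometries come from B3LYP-D3(BJ)/def2-SVP; the barriers, electronic energies in the gas phase, count from the reactant at its lowest located minimum. -0.4 kcal/mol: by so much this step's barrier moves from B3LYP/def2-SVP, 20.0 kcal/mol, to B3LYP-D3(BJ)/def2-SVP, 19.6 kcal/mol. Its class, 477 steps computed alike, has a median of 0.0 kcal/mol for that change, with eight of ten from -1.0 kcal/mol to +1.1 kcal/mol: this step lies inside that span. Between B3LYP/def2-SVP and B3LYP-D3(BJ)/def2-SVP the class's median move is small, 0.0 kcal/mol: on a next step of this class computed alike it is the allowance that counts: 1.1 kcal/mol around the barrier at B3LYP/def2-SVP with the median added, as in eight of ten or more of these steps. Tried on this step: 20.0 kcal/mol expected, 19.6 kcal/mol found at B3LYP-D3(BJ)/def2-SVP: off by 0.4 kcal/mol, inside the allowance. This step's barrier is better taken from ωB97M-V/def2-TZVP, which on the same geometries gives 34.1 kcal/mol.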